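In `C[C:6](C(=[OH+])[C:5](C)=[CH2:7])=[CH2:8]>>C[C+:6]1C(O)=[C:5](C)[CH2:7][CH2:8]1` one bond has to be made, C8-C7, and three double bonds have to give way: C8-C6, C5-C7 and the carbon-oxygen bond each drop to a single bond, while the bond from the carbonyl carbon to C5 becomes double. As drawn, from left to right, this step is a Nazarov cyclisation.

What is the starting molecule? It is a ketone protonated on oxygen, drawn as `[CH2:8]=[C:6](C)C(=[OH+])[C:5](=[CH2:7])C`. That oxygen carries one hydrogen and the formal positive charge. The carbonyl carbon has no label; it holds the oxygen by a double bond and is joined to C5 and C6 by single bonds.

What sits at the reacting atoms? C5 and C6 carry the same groups as drawn. Each bears a methyl group and a double bond to a terminal methylene: C7 on C5, C8 on C6. C7 and C8 each carry two hydrogens and no substituent.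

Does anything enter or leave? Both sides of the arrow hold the same atoms and one positive charge, so the step is an isomerisation of a single molecule.

Which atoms can close a ring? The chain from C7 through C5, the carbonyl carbon and C6 to C8 holds five carbons, so joining its two ends gives a five-membered ring.

What is new in the product? The carbocycle of `C[C:5]1=C(O)[C+:6](C)[CH2:8][CH2:7]1` contains the new C8-C7 bond, and C7 and C8 are now ring methylenes. The former carbonyl carbon bears a hydroxyl group and a double bond to C5, which keeps its methyl group. C6 keeps its methyl group and bears the formal positive charge, and the oxygen is neutral.

Electronic energies in the gas phase, barriers from the reactant at its lowest located minimum; both levels on geometries from B3LYP-D3(BJ)/def2-SVP. From M06-2X/def2-TZVP to ωB97M-V/def2-TZVP this step's barrier goes from 13.0 kcal/mol to 12.4 kcal/mol: by -0.6 kcal/mol. For that change the class's median is -0.7 kcal/mol over 130 steps computed alike; eight of ten lie between -1.4 kcal/mol and -0.2 kcal/mol; this step lies inside that span. A next step of this class computed alike: its barrier at M06-2X/def2-TZVP plus the class's median, give or take 0.7 kcal/mol, is what to expect at ωB97M-V/def2-TZVP: it held in eight of ten or more of these steps. For this step the sum is 12.3 kcal/mol and the barrier at ωB97M-V/def2-TZVP 12.4 kcal/mol: 0.1 kcal/mol apart, within the allowance; without the median added the miss is 0.6 kcal/mol; this step is one of the 130 steps counted.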